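The ring of atoms in which the bonds change is a ring of four at the saddle point of this step: `C[NH:1][C@@H:4](C)[CH2:6][O:8]O>>C[NH:1][CH2:6][C@@H:4](C)[O:8]O`. A carbon-nitrogen bond forms, a carbon-oxygen bond forms, a carbon-nitrogen bond breaks and a carbon-oxygen bond breaks: this step and the other members of its class, steps that start from one molecule, taken from two public data sets and computed anew, share this pattern of bonds. The sorting looks at the changing bonds and at which of them share an atom, at nothing beyond in the molecule; the members hold up to 9 non-hydrogen atoms.

What is the starting molecule? It is `C[NH:1][C@@H:4](C)[CH2:6][O:8]O`, an open chain. The amine nitrogen N1 bears a methyl group and a hydrogen and is bonded to C4. C4 is a stereocentre that carries a methyl group and a hydrogen as well, and its remaining neighbour is C6. C6 is a methylene carbon bonded to O8, and O8 is the inner oxygen of the hydroperoxide group at the chain end.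

Which atoms does the ring hold, and which bonds change in it? At the saddle point the ring atoms are N1, C4, O8 and C6. C4-N1 breaks and C6-O8 breaks. C6-N1 forms and C4-O8 forms.

What is new in the product? In `C[NH:1][CH2:6][C@@H:4](C)[O:8]O`, C6 bears N1 in place of O8, and C4 bears O8 in place of N1.

Measured from the minimum at the reactant end of the path, the two barriers share one level, B3LYP-D3(BJ)/def2-SVP in the gas phase, which also gave geometries and harmonic frequencies; in this class one molecule passes through the saddle point. No vibration is ever at rest; what all of them keep at absolute zero is the zero-point energy, and its change enters the barrier. This step's barrier is 78.0 kcal/mol in electronic energy and 75.1 kcal/mol with zero-point energy: a correction of -2.9 kcal/mol. 104 of this class's steps give a median correction of -4.0 kcal/mol; their middle four fifths span -4.6 kcal/mol to -2.8 kcal/mol; the step told here lies inside that range. For a further step of the class: its electronic barrier less 4.0 kcal/mol, margin 1.2 kcal/mol: enough in at least four of five counted steps. What the median correction gives here, 74.0 kcal/mol, misses the computed 75.1 kcal/mol by 1.1 kcal/mol: inside the margin.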